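One group separates these two reactions: the aryl ring on the aldehyde's methylene carbon is pentafluorophenyl in one and 3-pyridyl in the other. The pentafluorophenyl member, as drawn, is `FC(F)(F)/[CH:2]=[CH:9]/[CH:6]=[CH2:7].Fc1c(F)c(F)c(C[CH:3]=[O:4])c(F)c1F>>Fc1c(F)c(F)c(C[C@@H:3]2[CH2:7][CH:6]=[CH:9][C@@H:2](C(F)(F)F)[O:4]2)c(F)c1F`. The 3-pyridyl member swaps that aldehyde for `c1cncc(C[CH:3]=[O:4])c1`. The diene `[CH2:7]=[CH:6]/[CH:9]=[CH:2]/C(F)(F)F`, with its trifluoromethyl group on C2, is the partner in both.

Read the drawing as you would at the hood. C7-C3 forms and C2-O4 forms in the same step, closing a ring of six atoms: O4, C3, C7, C6, C9 and C2. C3-O4, C2-C9 and C6-C7 drop to single bonds, and C6-C9 rises to a double bond. The changed aryl ring touches none of these atoms. It hangs on the methylene carbon joined to C3, and C3 gains a bond.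

So what does a swap one carbon out from the reacting atoms do to the barrier? And what does it do to the new bonds and to the end of the step? For the energies, unless the sentence names something else, read every energy as electronic energy at ωB97M-V/def2-TZVP on geometries from B3LYP-D3(BJ)/def2-SVP in the gas phase and every barrier as measured from the separated molecules. Each member's transition state is the exo one; the endo paths are not compared here. On the barrier, the calculation finds that from the 3-pyridyl member to the pentafluorophenyl member the barrier in electronic energy above the separated molecules at ωB97M-V/def2-TZVP//B3LYP-D3(BJ)/def2-SVP in the gas phase goes up by 1.4 kcal/mol, from 25.3 kcal/mol to 26.7 kcal/mol.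

Now the two transition states, and for these, the bond orders are of Wiberg's kind, in the IAO basis and the charges are IAO charges, at B3LYP-D3(BJ)/def2-SVP. The bond to ask about now is C7-C3, the one that reaches the carbon next to the changed group. How long is it in each member? How long is C2-O4 at that point, and what charge sits on the four atoms that carry the new bonds? In the optimised structures, the two members are about the same in the C7-C3 distance, the C2-O4 distance, the charge on C7, the charge on C2, the charge on C3 and the charge on O4, all at the transition state. And where does the saddle point sit along the path? Here, the transition state is central in both members.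

The step ends in `Fc1c(F)c(F)c(C[C@@H]2CC=C[C@@H](C(F)(F)F)O2)c(F)c1F` for the pentafluorophenyl member and `FC(F)(F)[C@H]1C=CC[C@H](Cc2cccnc2)O1` for the 3-pyridyl member. As for the end of the step, the reaction energy in electronic energy between the separate, relaxed molecules of the two sides at ωB97M-V/def2-TZVP//B3LYP-D3(BJ)/def2-SVP in the gas phase for the 3-pyridyl member, -29.7 kcal/mol, and that for the pentafluorophenyl member, -30.1 kcal/mol, are about the same.

One last look goes back to the barrier, where the barrier in electronic energy above the separated molecules at B3LYP-D3(BJ)/def2-SVP in the gas phase for the 3-pyridyl member, 18.9 kcal/mol, and that for the pentafluorophenyl member, 19.6 kcal/mol, are about the same.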